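The question is how high the barrier of the step `C[C:2](=[O:5])[C@@H:8](C1CC1)[Si:6](C)(C)C>>C/[C:2]([O:5][Si:6](C)(C)C)=[CH:8]/C1CC1` lies and what its transition state looks like.

The forecaster pictured Si6 sliding across from C8 to O5 within one molecule. The step drawn here, read from left to right, is a 1,3-shift of a silyl group from carbon to oxygen. In the reactant Si6 carries three methyl groups and stands on C8, which also bears the cyclopropyl ring, while C2 bears a methyl group and is doubly bonded to O5. In the product Si6 stands on O5, and C8 is doubly bonded to C2. Si6-C8 breaks and Si6-O5 forms, while C8-C2 rises to a double bond and C2-O5 drops to a single bond.

The forecaster pictured a cyclic transition state through Si6, C8, C2 and O5, with silicon hypervalent and roughly trigonal-bipyramidal. The forecaster argued that such a cyclic hypervalent arrangement would be costly to reach. The forecaster reasoned that O5 would have to come within bonding range of Si6 while Si6-C8 was only partly stretched. The forecaster judged the height of the barrier from that cost. The forecaster expected Si6-C8 to be clearly stretched beyond its normal length and Si6-O5 to be still long compared with a normal bond. The forecaster argued that a stronger silicon-oxygen bond would replace a silicon-carbon bond and that the step should release energy. The forecaster reasoned that this release should place the saddle point somewhat before the midpoint, but that the cyclic geometry would force both partial bonds to be substantially formed. The forecaster concluded that the transition state would be central.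

The calculation comes next, and its conventions open it: the level is ωB97M-V/def2-TZVP//B3LYP-D3(BJ)/def2-SVP in the gas phase and the energies are given in enthalpy, unless something else is named; a barrier is counted from the minimum at the reactant end of the path. With the saddle point and the minima on both sides kept as optimised at B3LYP-D3(BJ)/def2-SVP, the barrier in enthalpy above the minimum at the reactant end of the path in the gas phase comes to 36.4 kcal/mol at B3LYP-D3(BJ)/def2-SVP, 34.9 kcal/mol at B3LYP-D3(BJ)/def2-TZVP, 36.6 kcal/mol at M06-2X/6-311+G(d,p), 36.4 kcal/mol at ωB97X-D/def2-TZVP and 32.9 kcal/mol at ωB97M-V/def2-TZVP. The blind forecast of 29.0 kcal/mol for the barrier in enthalpy above the minimum at the reactant end of the path at ωB97M-V/def2-TZVP//B3LYP-D3(BJ)/def2-SVP in the gas phase was 3.9 kcal/mol too low.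

The medium is the next question. Going from the gas phase to a conductor-like polarizable continuum model of acetonitrile at B3LYP-D3(BJ)/def2-SVP, in electronic energy, raises the barrier, counted from the reactant at its lowest located minimum, by 1.5 kcal/mol. Going from the gas phase to a conductor-like polarizable continuum model of toluene at B3LYP-D3(BJ)/def2-SVP, in electronic energy, moves the barrier, counted from the reactant at its lowest located minimum, by 0.8 kcal/mol, which counts as about the same.

The optimised saddle point has a single imaginary frequency of 421i cm-1. For the breaking bond the calculation has Si6-C8 at 1.93 Å at the reactant end of the path and then Si6-C8 at 2.32 Å at the transition state. The forecast of 2.25 Å for Si6-C8 was 0.07 Å too short, which counts as a hit. The forming bond finishes with Si6-O5 at 1.69 Å at the product end of the path, and the saddle point has Si6-O5 at 2.01 Å at the transition state. The forecast of 2.05 Å for Si6-O5 was 0.04 Å too long, which counts as a hit.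

How far have the bonds come at that point? The answer needs a scale: by bond order is meant the Wiberg bond order in the IAO basis, by charge the IAO charge, at B3LYP-D3(BJ)/def2-SVP. The saddle point carries an Si6-O5 bond order of 0.36 at the transition state and an Si6-C8 bond order of 0.34. The other two bonds stand at a C8-C2 bond order of 1.33 and a C2-O5 bond order of 1.34. The silicon atom has 1.11 e on Si6 at the reactant end of the path and then 1.20 e on Si6 at the transition state. The oxygen atom has -0.43 e on O5 at the reactant end of the path and then -0.54 e on O5 at the transition state. In terms of progress, Si6-O5 has covered 46% of the way to its product bond order, and Si6-C8 has covered 57% of the way to its product bond order. On average the two forming and breaking bonds stand at 52% of their change in bond order. The calculation adds a synchronicity of 0.89 at the transition state. The blind forecast that the transition state would be central holds: the saddle point is central.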